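Which bonds have to be made and which broken in `C/[N:6]=[N+:4](\C)[N-:2]c1ccc(F)cc1.C[C:1]#[CH:9]>>C[N:6]1[N:4](C)[N:2](c2ccc(F)cc2)[C:1](C)=[CH:9]1`? The step drawn here, read from left to right, is a 1,3-dipolar cycloaddition of an azimine to an alkyne.

Two bonds have to be made: N6-C9 forms and N2-C1 forms. No bond breaks outright. N6-N4 drops to a single bond, and C9-C1 drops to a double bond.

What are the two molecules? The azimine `C/[N:6]=[N+:4](\C)[N-:2]c1ccc(F)cc1` is an open chain of three nitrogen atoms: N6, N4 and N2. N6 stands at one end of the chain, bears a methyl group and is drawn with a double bond to N4. N4 is the middle atom: it bears a second methyl group and the formal positive charge, and a single bond joins it to N2. N2 stands at the other end and bears the formal negative charge and a phenyl ring with fluorine at the para position. The alkyne `[CH:9]#[C:1]C` is propyne. C1 is its inner alkyne carbon and bears a methyl group; C9 is its terminal carbon and bears one hydrogen.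

Which end of the chain goes to which carbon? As drawn, the methyl-bearing end N6 meets the hydrogen-bearing carbon C9, and the aryl-bearing end N2 meets the methyl-bearing carbon C1.

What is new in the product `C[C:1]1=[CH:9][N:6](C)[N:4](C)[N:2]1c1ccc(F)cc1`? It has a five-membered ring of three nitrogens and two carbons, closed by the new bonds N6-C9 and N2-C1. N6 now bears C9 beside its methyl group, N2 bears C1 beside its aryl ring, and the formal charges are gone.

Geometries from B3LYP-D3(BJ)/def2-SVP; on them electronic energies in the gas phase, barriers from the separated molecules. From M06-2X/def2-TZVP to ωB97M-V/def2-TZVP this step's barrier goes from 16.4 kcal/mol to 15.6 kcal/mol: by -0.8 kcal/mol. Among the 255 steps of its class computed alike the median move is -0.9 kcal/mol; between -1.7 kcal/mol and -0.2 kcal/mol lie eight of ten: this step lies inside that span. The barrier at M06-2X/def2-TZVP with the class's median added came within 0.8 kcal/mol of the barrier at ωB97M-V/def2-TZVP in eight of ten or more of these steps: allow for as much on a next step of the class. For this step too the sum came within the allowance: 15.5 kcal/mol, 0.1 kcal/mol from its barrier at ωB97M-V/def2-TZVP.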